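Let us put the reactant on the board and simply look at it: `[CH:12]#[C:2][C@H:6]([OH:4])[CH2:13][OH:3]`. A terminal alkyne, C2 and C12, hangs on the carbinol carbon C6. C6 carries a hydroxyl group through O4 and a hydrogen, H6. Next to it sits the methylene carbon C13, which carries the second hydroxyl group, O3 with H3. Three different sets of these atoms can react.

For channel 2 we write `O[C@@H:6]([C:2]#[CH:12])[CH2:13][OH:3]>>O[CH:6]=[C:2]=[CH2:12].[O:3]=[CH2:13]`. C12-H3 forms, while O3-H3 breaks and C13-C6 breaks. The reacting atoms make a ring of six at the transition state, and the product side holds an allenol next to formaldehyde.

For channel 1 we write `C#C[C@H:6]([OH:4])[CH2:13]O>>[H][H].C#C[C:6](=[O:4])[CH2:13]O`. H13-H4 forms and C13-H6 forms. C13-H13 breaks, C6-H6 breaks and O4-H4 breaks, and C6-O4 rises to a double bond. Again the ring at the transition state counts six atoms.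

For channel 3 we write `OC[C@H:6]([C:2]#[CH:12])[OH:4]>>OC[CH:6]=[C:2]=[CH:12][OH:4]`. O4-C12 forms and C6-O4 breaks, in a ring of four atoms at the transition state, and the product is one molecule.

What would one say from the drawings alone? The forecaster reasoned that channel 2 is a retro-ene fragmentation in a six-membered ring, in which the new carbonyl group and the new allene should pay back what the loosening carbon-carbon bond takes. It expected that channel to have the smallest barrier. For channel 3 the forecaster argued that the count of changing bonds is small, but that a four-membered ring and an oxygen reaching across a linear alkyne would be costly. For channel 1 the forecaster judged that loss of dihydrogen from an alcohol should be very demanding, and that coupling it to a hydrogen shift along the backbone would add to that.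

Before any energy, our convention: unless something else is named, an energy here is an electronic energy at ωB97X-D3/def2-TZVP in the gas phase, and a barrier is counted from the reactant as the data set optimised it. The energies at ωB97X-D3/def2-TZVP are those of the data set of Grambow, Pattanaik and Green; the set checked for each saddle point that the motion of the imaginary mode fits the bonds that change and reports no path followed down from any of them; bond orders, charges and any energy named at B3LYP-D3(BJ)/def2-SVP are ours, on the data set's geometries. On the ranking, the blind forecast that the barriers would rise in the order channel 2, channel 3 and channel 1 holds: in rising order of the barrier in electronic energy at ωB97X-D3/def2-TZVP in the gas phase (above the reactant as the data set optimised it): channel 2, 45.5 kcal/mol; channel 3, 70.1 kcal/mol; channel 1, 98.1 kcal/mol.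

We note the verdict on the board: channel 2 has the smallest barrier of the channels told here. For its nearest rival, the barrier in electronic energy at ωB97X-D3/def2-TZVP in the gas phase (above the reactant as the data set optimised it) of channel 3 lies 24.6 kcal/mol above that of channel 2. For the dehydrogenation, the barrier in electronic energy at ωB97X-D3/def2-TZVP in the gas phase (above the reactant as the data set optimised it) of channel 2 lies 52.6 kcal/mol below that of channel 1.

Now the two sides of each reaction, in rising order of the reaction energy in electronic energy at ωB97X-D3/def2-TZVP in the gas phase (between the two sides as the data set optimised them): channel 3, -2.0 kcal/mol; channel 2, 12.9 kcal/mol; channel 1, 26.5 kcal/mol.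

What sets the three saddle points apart? A word on our measures: the bond orders are of Wiberg's kind, in the IAO basis and the charges are IAO charges, at B3LYP-D3(BJ)/def2-SVP on the data set's geometries. On their position, the transition state is central in all three channels. In the retro-ene ring, at the transition state of channel 2, C12-H3, O3-H3 and C13-C6 are about equally far along, and on average the three forming and breaking bonds stand at 54% of their change in bond order at the transition state of channel 2. The migrating hydrogen there appears as H3 with a charge of 0.25 e, between O3 with a charge of -0.46 e and C12 with a charge of -0.30 e.

In the hydroxyl shift, on average the two forming and breaking bonds stand at 47% of their change in bond order at the transition state of channel 3. The oxygen shows up as O4 with a charge of -0.48 e, flanked by C6 with a charge of 0.11 e and C12 with a charge of -0.06 e.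

The dehydrogenation has two groups of bonds. For the dihydrogen part, C13-H13 and O4-H4 are about equally far along at the transition state of channel 1, and at the transition state of channel 1, O4-H4 and H13-H4 are about equally far along. Against the shifting hydrogen, at the transition state of channel 1, H13-H4 is further along than C13-H6, and at the transition state of channel 1, C6-H6 is less advanced than O4-H4. Over the whole ring, on average the several forming and breaking bonds stand at 52% of their change in bond order at the transition state of channel 1. The two hydrogens that join appear as H13 with a charge of -0.09 e and H4 with a charge of 0.09 e.

One index gathers how evenly the bonds change in each ring, in rising order of the synchronicity at the transition state: channel 1, 0.63; channel 3, 0.81; channel 2, 0.99.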